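`COc1ccccc1[S@@:6](=[O:1])[S:3][CH3:5]`

Start with the ring of reacting atoms at the saddle point, five of them: H5, O1, S6, S3 and C5. Where do these atoms sit in the molecule? Here is the reaction as drawn: `COc1ccccc1[S@@:6](=[O:1])[S:3][CH3:5]>>COc1ccccc1[S:6][OH:1].[S:3]=[CH2:5]`. Read the left side atom by atom. A benzene ring carries S6, and the ring carbon next door carries a methoxy group. S6 holds O1 by a double bond and S3 by a single bond, and S3 holds the methyl carbon C5, which carries H5. Now the right side. O1 has picked up H5 and stays on S6, while C5 and S3 leave as a molecule of their own. Which bonds change, then? H5-O1 forms, while H5-C5 breaks and S3-S6 breaks. C5-S3 rises to a double bond, and S6-O1 drops to a single bond. As drawn, from left to right, this step is a syn elimination of a thiosulfinate over five centres, giving a thiocarbonyl compound and a sulfenic acid.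

Where was the saddle point located? At B3LYP-D3(BJ)/def2-SVP in the gas phase, along with the minima on both sides. Every other level you meet today is a single point on those geometries. That leaves you with three open questions. What does each level do to the barrier? How high is the barrier at each one? And what is the reaction energy at each? Let me fix the convention for you: unless something else is named, an energy here is an electronic energy at B3LYP-D3(BJ)/def2-SVP in the gas phase, and a barrier is counted from the reactant at its lowest located minimum.

Take the shifts, beginning with the dispersion term. At B3LYP-D3(BJ)/def2-SVP, in electronic energy, the D3(BJ) dispersion term moves the barrier, counted from the reactant at its lowest located minimum, by 0.7 kcal/mol, which counts as about the same. What about the remaining three levels? Going from B3LYP-D3(BJ)/def2-SVP to M06-2X/def2-TZVP//B3LYP-D3(BJ)/def2-SVP, in electronic energy in the gas phase, raises the barrier, counted from the reactant at its lowest located minimum, by 8.7 kcal/mol. Then, going from B3LYP-D3(BJ)/def2-SVP to PBE0-D3(BJ)/def2-TZVP//B3LYP-D3(BJ)/def2-SVP, in electronic energy in the gas phase, raises the barrier, counted from the reactant at its lowest located minimum, by 8.3 kcal/mol. Lastly, going from B3LYP-D3(BJ)/def2-SVP to ωB97X-D/6-311+G(d,p)//B3LYP-D3(BJ)/def2-SVP, in electronic energy in the gas phase, raises the barrier, counted from the reactant at its lowest located minimum, by 6.1 kcal/mol.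

With those shifts on your page, how high do the barriers stand? Your list opens with a 17.6 kcal/mol barrier in electronic energy above the reactant at its lowest located minimum at B3LYP-D3(BJ)/def2-SVP in the gas phase. Next to that you write a 16.9 kcal/mol barrier in electronic energy above the reactant at its lowest located minimum at B3LYP/def2-SVP//B3LYP-D3(BJ)/def2-SVP in the gas phase. The following entry is a 26.3 kcal/mol barrier in electronic energy above the reactant at its lowest located minimum at M06-2X/def2-TZVP//B3LYP-D3(BJ)/def2-SVP in the gas phase. Then comes a 25.9 kcal/mol barrier in electronic energy above the reactant at its lowest located minimum at PBE0-D3(BJ)/def2-TZVP//B3LYP-D3(BJ)/def2-SVP in the gas phase. Your final entry is a 23.7 kcal/mol barrier in electronic energy above the reactant at its lowest located minimum at ωB97X-D/6-311+G(d,p)//B3LYP-D3(BJ)/def2-SVP in the gas phase.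

What about the two ends of the step, `COc1ccccc1[S@@](=O)SC` on one side and the separate molecules `COc1ccccc1SO` and `C=S` on the other? Keep the same order of levels. Your second list opens with a 21.2 kcal/mol reaction energy in electronic energy between the separate, relaxed molecules of the two sides at B3LYP-D3(BJ)/def2-SVP in the gas phase. Next comes a 14.3 kcal/mol reaction energy in electronic energy between the separate, relaxed molecules of the two sides at B3LYP/def2-SVP//B3LYP-D3(BJ)/def2-SVP in the gas phase. Then you write a 24.2 kcal/mol reaction energy in electronic energy between the separate, relaxed molecules of the two sides at M06-2X/def2-TZVP//B3LYP-D3(BJ)/def2-SVP in the gas phase. The fourth entry is a 32.4 kcal/mol reaction energy in electronic energy between the separate, relaxed molecules of the two sides at PBE0-D3(BJ)/def2-TZVP//B3LYP-D3(BJ)/def2-SVP in the gas phase. The list closes with a 16.7 kcal/mol reaction energy in electronic energy between the separate, relaxed molecules of the two sides at ωB97X-D/6-311+G(d,p)//B3LYP-D3(BJ)/def2-SVP in the gas phase.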